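What does it take to turn the left side of `[H]/N=[C:1](\N)[CH:6](C(N)/[CH:3]=[N:2]/[H])[CH3:8]>>[H]/N=[C:1](\N)[CH:3](C(N)[CH:6]=[CH2:8])[NH2:2]` into the right side, and how close does a forecast from the structures alone come?

Start with what the forecaster could see: the two structures, the bonds that change, the level and the medium. It could see no number from the calculation, neither an energy nor a length.

Read the drawn reactant with it. C6 carries the amidine carbon C1 and the methyl carbon C8, and C6 is joined through the carbon with the amino group to the imine carbon C3, which is double-bonded to N2. In the product C1 sits on C3, N2 is an amine nitrogen carrying the former H8, and C6 and C8 are the two carbons of an alkene. So four bonds are in play: C3-C1 forms, N2-H8 forms, C1-C6 breaks and C8-H8 breaks. C6-C8 rises to a double bond and C3-N2 drops to a single bond. The atoms C1, C3, N2, H8, C8 and C6 make up a ring of six atoms at the transition state.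

The forecaster reasoned that the amidine group would migrate from C6 to C3 while H8 travelled to N2, in one cyclic array of bond changes. It thought a carbon shift of this kind would be difficult because the migrating carbon would have to bridge both ends while the hydrogen moved. The forecaster expected the amidine group to help a bit. The forecaster judged the methyl hydrogen unactivated, and it expected the loss of C8-H8 to be costly even with a good nitrogen acceptor. The forecaster then guessed a figure for the barrier. The forecaster concluded that the exchange of an imine and a carbon-carbon single bond for an alkene and an amine would be roughly energy neutral, and it expected a transition state near the middle of the path. The forecaster pictured a hydrogen in flight between carbon and nitrogen, and it guessed a stretched length for each of C8-H8 and N2-H8.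

Now to the optimised structures, beginning with the travelling hydrogen. The carbon side shows C8-H8 at 1.10 Å at the reactant end of the path and C8-H8 at 1.18 Å at the transition state. The forecast of 1.38 Å for C8-H8 is 0.20 Å longer than the calculated value. The nitrogen side shows N2-H8 at 1.02 Å at the product end of the path and N2-H8 at 1.74 Å at the transition state. The forecast of 1.32 Å for N2-H8 is 0.42 Å shorter than the calculated value.

The carbon skeleton comes next. Here the calculation has C1-C6 at 1.53 Å at the reactant end of the path and C1-C6 at 2.23 Å at the transition state. Across the ring stand C3-C1 at 1.87 Å and C3-C1 at 1.54 Å at the product end of the path.

Bond orders and charges are the next tools. Bond orders are Wiberg bond orders in the IAO basis and charges are IAO charges, at B3LYP-D3(BJ)/def2-SVP. The transition state has C1-C6 with a bond order of 0.29 at the transition state and C3-C1 with a bond order of 0.54. It also has C8-H8 with a bond order of 0.73 and N2-H8 with a bond order of 0.19. Set against the two ends of the path, C1-C6 has covered 69% of the way to its product bond order, and C3-C1 has covered 58% of the way to its product bond order. For the hydrogen, C8-H8 has covered 24% of the way to its product bond order, and N2-H8 has covered 20% of the way to its product bond order. The four forming and breaking bonds have made 43% of their change in bond order on average. As for the look of the transition state, the blind forecast that the transition state would be central holds: the transition state is central.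

What about the course of the path? The path has a single stage. On the hydrogen's two bonds, along the path C8-H8 and N2-H8 change together. Along the path C3-C1 changes before N2-H8. The structure has a synchronicity of 0.68 at the transition state. Its motion along the path appears in a single imaginary frequency of 743i cm-1, and of the stretching of the four forming and breaking bonds in the imaginary mode, N2-H8 makes up 48%. The receiving nitrogen carries a charge of -0.41 e on N2 at the reactant end of the path and a charge of -0.52 e on N2 at the transition state.

That leaves the energy. Unless something else is named, an energy here is an electronic energy at M06-2X/def2-TZVP on geometries from B3LYP-D3(BJ)/def2-SVP in the gas phase, and a barrier is counted from the minimum at the reactant end of the path. Between the ends of the path lies a 3.5 kcal/mol reaction energy in electronic energy between the minima at the two ends of the path at M06-2X/def2-TZVP//B3LYP-D3(BJ)/def2-SVP in the gas phase. At this level and between these minima, the reaction is somewhat more uphill than the roughly neutral exchange that the forecaster expected. The step itself carries a barrier in electronic energy above the minimum at the reactant end of the path at M06-2X/def2-TZVP//B3LYP-D3(BJ)/def2-SVP in the gas phase that comes to 90.1 kcal/mol. The blind forecast of 45.0 kcal/mol for the barrier in electronic energy above the minimum at the reactant end of the path at M06-2X/def2-TZVP//B3LYP-D3(BJ)/def2-SVP in the gas phase lies 45.1 kcal/mol under the calculated value.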